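`C[C:4]#[N+:2][N-:5]/[C:6](C)=[N:3]/c1ccc(F)cc1`

C4-N3 is the one bond that has to be made in `C[C:4]#[N+:2][N-:5]/[C:6](C)=[N:3]/c1ccc(F)cc1>>C[c:4]1[n:2][n:5][c:6](C)[n:3]1-c1ccc(F)cc1`, and no atom has to give up a partner for it. As drawn, from left to right, this step is a ring closure of an N-imidoyl nitrile imine to a 4H-1,2,4-triazole.

On the left stands an open chain, neutral overall but carrying two formal charges. C4 bears a methyl group and is triple-bonded to N2, which carries the positive charge. N2 is joined to N5, which carries the negative charge. N5 is joined to C6, a carbon with a methyl group of its own, and C6 is double-bonded to N3. N3 carries a phenyl ring with fluorine para to the nitrogen. On the right stands a five-membered ring made up of C4, N2, N5, C6 and N3, with no formal charges left. The new bond C4-N3 closes that ring by joining the two ends of the chain. Written with alternating bonds, the product has a double bond at C4-N2, where the reactant has a triple bond. C6-N3 drops to a single bond, and N5-C6 rises to a double bond. N3 has three neighbours in the product: C4, C6 and a carbon of the aryl ring. Neither C4 nor N3 carries a hydrogen.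

All energies are electronic energies in the gas phase; one set of geometries, optimised at B3LYP-D3(BJ)/def2-SVP, serves both levels; reaction energies are differences between the reactant and the product, each at its lowest located minimum. From B3LYP-D3(BJ)/def2-SVP to B3LYP-D3(BJ)/def2-TZVP this step's reaction energy goes from -51.6 kcal/mol to -50.5 kcal/mol; that is a shift of +1.1 kcal/mol. In this class, with 33 steps counted, the shift has a median of +1.2 kcal/mol, eight of ten from +1.0 kcal/mol to +2.2 kcal/mol; this step, one of those counted, lies inside that span. With a further step of this class in hand, the reaction energy at B3LYP-D3(BJ)/def2-TZVP is estimated as the one at B3LYP-D3(BJ)/def2-SVP plus 1.2 kcal/mol; the margin is 1.0 kcal/mol, as far as that span reaches from the median; that margin is on the change of level alone. Worked on this step, -51.6 kcal/mol plus 1.2 kcal/mol makes -50.4 kcal/mol; at B3LYP-D3(BJ)/def2-TZVP the calculation gives -50.5 kcal/mol; the difference, 0.1 kcal/mol, is inside the margin. B3LYP-D3(BJ)/def2-TZVP puts this step's reaction energy too high: on the same geometries ωB97M-V/def2-TZVP gives -58.9 kcal/mol.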